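Which groups sit on the reacting atoms of `C[C:8]1=[CH:3][C@@H:6](C2OCCO2)[O:7]1>>C[C:8](/[CH:3]=[CH:6]\C1OCCO1)=[O:7]`? C8 carries a methyl group, C3 carries one hydrogen, and C6 carries one hydrogen and a dioxolane ring, attached through the ring carbon that stands between its two oxygen atoms. As drawn, from left to right, this step is a four-electron ring opening of a 2H-oxete.

What does the reactant look like around those atoms? Its central ring has four atoms: O7, C8, C3 and C6, in that order around the ring. C8 and C3 share the ring's double bond, and O7 joins C8 to C6 by two single bonds. C6 is the one saturated carbon of this ring and the one stereocentre of the molecule as drawn. The dioxolane ring stands outside the four-membered ring, linked to C6 by a single bond.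

Which bonds change? O7-C6 breaks, and the four-membered ring opens there. O7-C8 rises to a double bond. C3-C6 rises to a double bond. C8-C3 drops to a single bond. One bond breaks and none forms, so C8, C3 and C6 remain a chain of three carbons.

What stays untouched? The methyl group, the dioxolane ring with its two oxygen atoms, and the hydrogens on C3 and C6 are drawn alike on both sides.

What is new in the product? `C[C:8](=[O:7])/[CH:3]=[CH:6]\C1OCCO1` is an open-chain enone. O7 is now a ketone oxygen on C8, and the new alkene, C3-C6, is drawn Z. C6 is now an alkene carbon and the stereocentre is gone.

Gas phase, electronic energies, barriers from the reactant at its lowest located minimum; the geometries come from B3LYP-D3(BJ)/def2-SVP. From B3LYP-D3(BJ)/def2-SVP to B3LYP-D3(BJ)/def2-TZVP this step's barrier goes from 28.6 kcal/mol to 26.7 kcal/mol: by -1.9 kcal/mol. For that change the class's median is -1.8 kcal/mol over 206 steps computed alike; eight of ten lie between -2.4 kcal/mol and -1.3 kcal/mol; this step lies inside that span. Add the class's median to a barrier at B3LYP-D3(BJ)/def2-SVP: in eight of ten or more of these steps the sum lay within 0.6 kcal/mol of the barrier at B3LYP-D3(BJ)/def2-TZVP; on a next step of the class allow for as much. Tried on this step: 26.8 kcal/mol expected, 26.7 kcal/mol found at B3LYP-D3(BJ)/def2-TZVP: off by 0.1 kcal/mol, inside the allowance.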